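`N#C/[CH:6]=[CH:7]\[CH:2]=[CH2:5].N#C[C:9]#[C:1]C#N`

C5-C9 and C6-C1 are the two bonds that have to be made in `N#C/[CH:6]=[CH:7]\[CH:2]=[CH2:5].N#C[C:9]#[C:1]C#N>>N#C[C@@H:6]1[CH:7]=[CH:2][CH2:5][C:9](C#N)=[C:1]1C#N`, and the drawing marks none that has to be broken outright.

The step drawn here, read from left to right, is a Diels-Alder reaction with an alkyne as the dienophile.

On the left stands a butadiene with one cyano group, `[CH2:5]=[CH:2]/[CH:7]=[CH:6]\C#N`, a chain of four carbons running C5, C2, C7, C6. Its C5 end is a plain methylene end, and its C6 end carries one hydrogen and the cyano group, drawn cis to C2 across the C6-C7 double bond. Its partner is dicyanoacetylene, `N#C[C:9]#[C:1]C#N`, with a triple bond between C9 and C1 and one cyano group on each of those two carbons. On the right stands a single molecule, `N#C[C:9]1=[C:1](C#N)[C@H:6](C#N)[CH:7]=[CH:2][CH2:5]1`, a ring of six carbons closed by the new bonds C5-C9 and C6-C1. C5-C2 drops to a single bond, and C7-C6 drops to a single bond as well. C2-C7 rises to a double bond. C9-C1 goes from a triple bond to a double bond. In the product, C6 is a saturated ring carbon and a stereocentre, drawn with one definite configuration. The three cyano groups sit on neighbouring ring carbons, at C6, C1 and C9.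

In this class two molecules become one; geometries, harmonic frequencies and energies are all computed at B3LYP-D3(BJ)/def2-SVP in the gas phase; the two reaction energies told here are taken between the separate, relaxed molecules of the two sides, as the product side's energy less the reactant side's; each species counts as an ideal gas at 1 atm, 298.15 K. The correction of this step is +15.6 kcal/mol: its reaction energy is -55.9 kcal/mol in electronic energy and -40.3 kcal/mol in free energy. By itself the entropy term is +12.8 kcal/mol: of two molecules' translation and rotation only one molecule's is left in the product; the remaining +2.8 kcal/mol of the correction comes from zero-point energy and thermal enthalpy. Over all 22,021 computed steps in which two molecules become one, whatever their class, none larger than 28 non-hydrogen atoms, around a median of +18.1 kcal/mol, four in five of the corrections lie from +16.1 kcal/mol to +19.7 kcal/mol; without a class to go by, the estimate is the electronic reaction energy plus 18.1 kcal/mol, give or take 2.0 kcal/mol. The margin is too narrow for some kinds of joining, though, whose correction is only about 15 kcal/mol. For the 121 steps counted in this class alone the correction has a median of +16.6 kcal/mol and spans +15.6 kcal/mol to +19.0 kcal/mol in four cases of five; this step's own correction lies at the lower end of that range. With the class known, add 16.6 kcal/mol to a further step's electronic reaction energy to get the one in free energy, with a margin of 2.4 kcal/mol (how far that range reaches from its median); a margin here is on the correction alone, not on the reaction energy's own accuracy. Worked on this step, the rule by the count of molecules gives -37.8 kcal/mol; computed: -40.3 kcal/mol; 2.5 kcal/mol apart, outside the count's margin of 2.0 kcal/mol. The class's rule, worked likewise: -55.9 kcal/mol plus 16.6 kcal/mol gives -39.3 kcal/mol, 1.0 kcal/mol from the computed -40.3 kcal/mol, inside the class's margin of 2.4 kcal/mol; here the class's rule comes nearer.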